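The reacting atoms of this pair sit at the ends of two short chains. In `[N-:1]=[N+:4]=[N:7]c1ccc(F)cc1` the azide chain runs N7, N4, N1. N7 is the substituted nitrogen and carries a fluorophenyl ring, with the fluorine para to it; N4 is the central atom with a formal positive charge; N1 is the bare terminal nitrogen with a formal negative charge. In `[CH:2]#[C:9]c1ccoc1` the triple bond joins C9 and C2. C9 carries a furan ring, and C2 carries a hydrogen.

Each end of the azide chain can meet each end of the triple bond, and two pairings are open. The reaction `Fc1ccc([N:7]=[N+:4]=[N-:1])cc1.c1cc([C:9]#[CH:2])co1>>Fc1ccc(-[n:7]2[n:4][n:1][c:9](-c3ccoc3)[cH:2]2)cc1` forms N7-C2 and N1-C9: this is the substituted carbon at terminal nitrogen path. The reaction `Fc1ccc([N:7]=[N+:4]=[N-:1])cc1.c1cc([C:9]#[CH:2])co1>>Fc1ccc(-[n:7]2[n:4][n:1][cH:2][c:9]2-c2ccoc2)cc1` forms N7-C9 and N1-C2: this is the substituted carbon at substituted nitrogen path. Either way the product holds a five-membered ring of N7, N4, N1, C2 and C9, with the fluorophenyl ring on N7 and the furan ring on C9. The two products differ in which alkyne carbon stands next to N7.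

The forecaster reasoned that the furan ring would raise the occupied level of the alkyne and that this orbital should pair with the vacant azide orbital by way of C2 and N1. It reasoned that the filled azide orbital and the empty alkyne orbital would instead draw C2 toward N7. The forecaster expected that the path with C9 at N7 would bring the furan ring next to the fluorophenyl ring and that this repulsion would be limited for so small and flat a ring. The forecaster judged that the fluorine would be a weak and remote perturbation. With one small factor pulling each way, the two barriers should come out the same.

The level is ωB97M-V/def2-TZVP//B3LYP-D3(BJ)/def2-SVP in the gas phase, the energies are given in electronic energy and a barrier is counted from the separated molecules, unless something else is named. The blind forecast that the two barriers would come out about the same holds: the barrier in electronic energy above the separated molecules at ωB97M-V/def2-TZVP//B3LYP-D3(BJ)/def2-SVP in the gas phase on the substituted carbon at terminal nitrogen path, 19.9 kcal/mol, and that on the substituted carbon at substituted nitrogen path, 19.4 kcal/mol, are about the same.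

What do the two saddle points look like? On each path the reacting atoms form a ring of five atoms, and two new bonds are in the making. Charges are IAO charges and bond orders are Wiberg bond orders in the IAO basis, at B3LYP-D3(BJ)/def2-SVP. The optimised structure leading to `Fc1ccc(-[n:7]2[cH:2][c:9](-c3ccoc3)[n:1][n:4]2)cc1` has 2.19 Å for N7-C2 and 2.20 Å for N1-C9 at the transition state of the substituted carbon at terminal nitrogen path. At the transition state of the substituted carbon at terminal nitrogen path, N1-C9 and N7-C2 are about equally far along. On the rival path, which leads to `Fc1ccc(-[n:7]2[n:4][n:1][cH:2][c:9]2-c2ccoc2)cc1`, N7-C9 at the transition state of the substituted carbon at substituted nitrogen path, 2.32 Å, is longer than N1-C2, 2.06 Å. As for the place of the saddle points along the paths, the transition state is early in both paths.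

The gap between the two barriers can now be stated. The barrier in electronic energy above the separated molecules at ωB97M-V/def2-TZVP//B3LYP-D3(BJ)/def2-SVP in the gas phase of the substituted carbon at substituted nitrogen path and that of the substituted carbon at terminal nitrogen path lie 0.5 kcal/mol apart, which counts as about the same. The substituted carbon at substituted nitrogen path and the substituted carbon at terminal nitrogen path lie too close to name a winner.

The charges offer a further side-by-side view of the two structures. At the terminal nitrogen, the charge on N1 at the transition state of the substituted carbon at terminal nitrogen path, -0.15 e, and that at the transition state of the substituted carbon at substituted nitrogen path, -0.14 e, are about the same. The two alkyne carbons carry -0.19 e on C2 at the transition state of the substituted carbon at terminal nitrogen path and -0.04 e on C9. The corresponding pair carries 0.00 e on C9 at the transition state of the substituted carbon at substituted nitrogen path and -0.20 e on C2.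

The products lie at the other end of both paths, and there the reaction energy in electronic energy between the separate, relaxed molecules of the two sides at ωB97M-V/def2-TZVP//B3LYP-D3(BJ)/def2-SVP in the gas phase on the substituted carbon at terminal nitrogen path, -72.1 kcal/mol, and that on the substituted carbon at substituted nitrogen path, -71.5 kcal/mol, are about the same. One further pair of barriers belongs beside these: the barrier in electronic energy above the separated molecules at B3LYP-D3(BJ)/def2-SVP in the gas phase on the substituted carbon at terminal nitrogen path, 14.1 kcal/mol, and that on the substituted carbon at substituted nitrogen path, 13.2 kcal/mol, are about the same.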